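In `CC(=O)[N-:5]/[N+:3](C)=[N:2]/C(F)(F)F.FC(F)(F)[C:4]#[CH:6]>>CC(=O)[N:5]1[N:3](C)[N:2](C(F)(F)F)[C:4](C(F)(F)F)=[CH:6]1` two bonds have to be made: N2-C4 and N5-C6. No bond is lost outright. N2-N3, a double bond on the left, drops to a single bond. C4-C6, the triple bond of the alkyne, is a double bond on the right. N5-N3 is drawn as a single bond on both sides.

On the left N5 bears the negative charge and an acetyl group, N3 bears the positive charge and a methyl group, and N2 bears a trifluoromethyl group. In the alkyne C4 bears a trifluoromethyl group and C6 bears a hydrogen. N2 ends up bonded to C4 and N5 to C6, so a five-membered ring closes through N5, N3, N2, C4 and C6. As drawn, from left to right, this step is a 1,3-dipolar cycloaddition of an azimine to an alkyne.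

At which level was the structure of the step found? The saddle point and the minima on both sides were optimised at B3LYP-D3(BJ)/def2-SVP in the gas phase, and every other level named below is a single point on those geometries. At the saddle point the reacting atoms form a ring of five atoms.

Three questions stay open. What does a change of level do to the barrier of this one saddle point? How high is that barrier at each level? And what is the reaction energy at each level?

Before any energy enters, its convention has to stand: unless something else is named, an energy here is an electronic energy at B3LYP-D3(BJ)/def2-SVP in the gas phase, and a barrier is counted from the separated molecules.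

Now the first question, taken for the four other levels in turn. Staying with the same basis set, going from B3LYP-D3(BJ)/def2-SVP to B3LYP/def2-SVP//B3LYP-D3(BJ)/def2-SVP, in electronic energy in the gas phase, raises the barrier, counted from the separated molecules, by 8.3 kcal/mol. Next in line, going from B3LYP-D3(BJ)/def2-SVP to M06-2X/6-311+G(d,p)//B3LYP-D3(BJ)/def2-SVP, in electronic energy in the gas phase, raises the barrier, counted from the separated molecules, by 4.0 kcal/mol. For the third of the four, going from B3LYP-D3(BJ)/def2-SVP to ωB97M-V/def2-TZVP//B3LYP-D3(BJ)/def2-SVP, in electronic energy in the gas phase, raises the barrier, counted from the separated molecules, by 6.0 kcal/mol. And for the remaining one, going from B3LYP-D3(BJ)/def2-SVP to ωB97X-D/6-311+G(d,p)//B3LYP-D3(BJ)/def2-SVP, in electronic energy in the gas phase, raises the barrier, counted from the separated molecules, by 6.9 kcal/mol.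

How high, then, is the barrier itself? In the calculation, keeping the structures of the saddle point and of the minima on both sides as B3LYP-D3(BJ)/def2-SVP gave them, the barrier in electronic energy above the separated molecules in the gas phase is 5.6 kcal/mol at B3LYP-D3(BJ)/def2-SVP, 13.9 kcal/mol at B3LYP/def2-SVP, 9.7 kcal/mol at M06-2X/6-311+G(d,p), 11.6 kcal/mol at ωB97M-V/def2-TZVP and 12.5 kcal/mol at ωB97X-D/6-311+G(d,p).

That leaves the energy between the two sides of the step, with the ring closed on one side and the two molecules apart on the other. The calculation first shows a reaction energy in electronic energy between the separate, relaxed molecules of the two sides at B3LYP-D3(BJ)/def2-SVP in the gas phase that comes to -70.8 kcal/mol. Beside it stands a reaction energy in electronic energy between the separate, relaxed molecules of the two sides at B3LYP/def2-SVP//B3LYP-D3(BJ)/def2-SVP in the gas phase that comes to -63.0 kcal/mol. Next comes a reaction energy in electronic energy between the separate, relaxed molecules of the two sides at M06-2X/6-311+G(d,p)//B3LYP-D3(BJ)/def2-SVP in the gas phase that comes to -69.6 kcal/mol. Then there is a reaction energy in electronic energy between the separate, relaxed molecules of the two sides at ωB97M-V/def2-TZVP//B3LYP-D3(BJ)/def2-SVP in the gas phase that comes to -68.9 kcal/mol. The remaining entry is a reaction energy in electronic energy between the separate, relaxed molecules of the two sides at ωB97X-D/6-311+G(d,p)//B3LYP-D3(BJ)/def2-SVP in the gas phase that comes to -69.3 kcal/mol.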